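`O=[C:5]1[O:1][C@@H:8]2[CH:3]=[CH:7][C@@:2]1(Cl)[CH:9]=[C:10]2c1cccs1`

The bonds that have to be broken, with none drawn as made, are C2-C5 and C8-O1 in `O=[C:5]1[O:1][C@@H:8]2[CH:3]=[CH:7][C@@:2]1(Cl)[CH:9]=[C:10]2c1cccs1>>O=[C:5]=[O:1].Cl[c:2]1[cH:7][cH:3][cH:8][c:10](-c2cccs2)[cH:9]1`. As drawn, from left to right, this step is a retro-Diels-Alder loss of carbon dioxide from the bicyclic adduct of a 2-pyrone and an alkyne. The reactant, `O=[C:5]1[O:1][C@@H:8]2[CH:3]=[CH:7][C@@:2]1(Cl)[CH:9]=[C:10]2c1cccs1`, is a bicycle with C2 and C8 as its bridgehead carbons. Three two-atom bridges join them: the lactone bridge of C5 and O1, with C5 bonded to C2 and O1 bonded to C8; an alkene bridge of C7 and C3, with C7 on C2 and C3 on C8; and an alkene bridge of C9 and C10, with C9 on C2 and C10 on C8. C2 carries a chlorine atom and C8 carries a hydrogen. C5 carries the carbonyl oxygen, and C10 carries a thiophene ring, joined through the ring carbon next to sulfur. On the product side, C5 and O1 make up carbon dioxide, `O=[C:5]=[O:1]`, and O1-C5 rises to a double bond. The other product, `Cl[c:2]1[cH:7][cH:3][cH:8][c:10](-c2cccs2)[cH:9]1`, is a benzene ring with the chlorine on C2 and the thiophene ring on C10, and C9 is the ring carbon between those two. C7-C3 and C9-C10 are drawn double in the reactant, and C2-C7, C2-C9, C3-C8 and C8-C10 are drawn single; in the product each of them is a bond of the six-membered ring. Nothing was optimised in a solvent model: the gas-phase geometries are kept, and the energy in such a model is computed on them as they are; the level is B3LYP-D3(BJ)/def2-SVP throughout, and the kind of energy is electronic; each barrier stands above the reactant at its lowest located minimum. In the gas phase this step's barrier is 15.3 kcal/mol; in a conductor-like polarizable continuum model of acetonitrile it is 14.8 kcal/mol: the change of medium shifts the barrier by -0.5 kcal/mol. Across the 367 steps counted in this class, a median shift of -1.0 kcal/mol is found, and a span of -1.8 kcal/mol to -0.2 kcal/mol for eight of ten; this step, itself counted, lies within that span. For a further step that belongs to this class, the barrier in the conductor-like model of acetonitrile is estimated as the one in the gas phase less 1.0 kcal/mol; the margin on that is 0.8 kcal/mol, the span's greatest distance from the median; what the margin covers is the shift's spread among the counted steps, not a model's error; at 0.8 kcal/mol the margin is over half of the median's 1.0 kcal/mol: the rule says which way the barrier shifts rather than how far. With this step's own numbers the rule reads 15.3 kcal/mol less 1.0 kcal/mol, or 14.3 kcal/mol; computed in the conductor-like model of acetonitrile, the barrier is 14.8 kcal/mol; the gap, 0.5 kcal/mol, lies inside the margin; with nothing taken off the gap would be the same, 0.5 kcal/mol.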